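`C[C@H:3]1[CH2:2][C:8](C(F)F)=[N:6]1>>C/[CH:3]=[N:6]\[C:8](C(F)F)=[CH2:2]`

`C[C@@H:3]1[CH2:2][C:8](CC#N)=[N:6]1>>C/[CH:3]=[N:6]\[C:8](CC#N)=[CH2:2]`

Each of the two reactions drawn here, read from left to right, is a four-electron ring opening of a 1-azetine.

Same core in the difluoromethyl member and the cyanomethyl member: a four-membered ring of C2, C3, N6 and C8, with a methyl group on C3, C2 as the ring methylene, and a double bond between C8 and N6. Same bond changes too. C2-C3 breaks and the ring opens; no new bond forms between separate atoms. C2-C8 rises to a double bond, N6-C3 rises to a double bond, and C8-N6 drops to a single bond. The one change is the group on C8: difluoromethyl in one member, cyanomethyl in the other, a methylene carrying a cyano group. C8 is a reacting atom, directly bonded to C2, one end of the bond that breaks. Each product is an open chain: a terminal methylene C2 doubly bonded to C8, which holds the group and N6, and N6 doubly bonded to C3, which still carries the methyl.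

The barriers are given in electronic energy, in the gas phase; a barrier means, for both members, the height above the reactant at its lowest located minimum; two barriers that lie 1.0 kcal/mol or less apart count as too close to call; both levels use one set of geometries, optimised at B3LYP-D3(BJ)/def2-SVP.

The barriers at B3LYP/def2-SVP are 38.5 kcal/mol for the difluoromethyl member and 39.6 kcal/mol for the cyanomethyl member: the two lie 1.1 kcal/mol apart, and the difluoromethyl member has the lower barrier.

The difluoromethyl member comes to a barrier of 37.8 kcal/mol at B3LYP-D3(BJ)/def2-SVP, the cyanomethyl member to one of 38.5 kcal/mol; at 0.7 kcal/mol apart the two are too close to call.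

Between B3LYP/def2-SVP and B3LYP-D3(BJ)/def2-SVP the two barriers move by -0.7 kcal/mol (the difluoromethyl member) and -1.1 kcal/mol (the cyanomethyl member): the gap (the cyanomethyl member's barrier less the difluoromethyl member's) goes from +1.1 kcal/mol to +0.7 kcal/mol and so moves by 0.4 kcal/mol.

Over 399 counted pairs, made of 336 reactions of this class, the same change of level moves a barrier by 0.3 kcal/mol in the median and a pair's gap by 0.2 kcal/mol, sizes without sign; eight of ten gaps move by 0.8 kcal/mol or less; counted over the 266 pairs whose gap is called at B3LYP/def2-SVP: the same order at B3LYP-D3(BJ)/def2-SVP in 254, the other order in none, too close to call in 12; this pair is one of those counted.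

As for a further pair of this class, the gap at B3LYP-D3(BJ)/def2-SVP is usually found within 0.8 kcal/mol of the gap at B3LYP/def2-SVP; a barrier by itself moves by 0.3 kcal/mol in the median, more than a gap (0.2 kcal/mol) but less than twice as far; none of these numbers says how accurate either level is.

This pair's gap moves by 0.4 kcal/mol, within the allowance of 0.8 kcal/mol; the difluoromethyl member has the lower barrier at B3LYP/def2-SVP; at B3LYP-D3(BJ)/def2-SVP the two are too close to call.

How often such an estimate holds was counted on some computed cases of the class; for further cases it may hold less often.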